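`C[C:2]1(C)[CH:3]=[CH:4][CH:7]=[C:1](c2ccco2)[S:6]1`

Both rings are six-membered and hold one sulfur, S6, bonded to C1 and to C2. C2 carries two methyl groups in both members. C1 carries the group that varies: a 2-furyl ring in `CC1(C)C=CC=C(c2ccco2)S1`, an ethoxy group in `CCOC1=CC=CC(C)(C)S1`.

What happens to these rings? Drawn for the 2-furyl member, the step is `C[C:2]1(C)[CH:3]=[CH:4][CH:7]=[C:1](c2ccco2)[S:6]1>>C[C:2](C)=[CH:3]/[CH:4]=[CH:7]\[C:1](c1ccco1)=[S:6]`. S6-C2 breaks and the ring opens to a chain. S6-C1, C2-C3 and C4-C7 rise to double bonds, and C3-C4 and C1-C7 drop to single bonds. The varied group stands on C1, next to S6, an end of the bond that breaks.

What should that group do to the barrier? The forecaster reasoned that the ethoxy oxygen would push electron density into the new carbon-sulfur double bond at C1. It reasoned that this donation would be worth less in the closed ring. The transition state should inherit part of that benefit. The forecaster thought the 2-furyl ring would conjugate with C1 on both sides of the reaction and would give the transition state no net help of note. The forecaster expected the ethoxy member to open with the lower barrier, and it guessed how wide the gap would be.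

The level is ωB97M-V/def2-TZVP//B3LYP-D3(BJ)/def2-SVP in the gas phase and the energies are given in electronic energy, unless something else is named; a barrier is counted from the reactant at its lowest located minimum. On the two barriers, the blind forecast that the ethoxy member would have the lower barrier holds: the barrier in electronic energy above the reactant at its lowest located minimum at ωB97M-V/def2-TZVP//B3LYP-D3(BJ)/def2-SVP in the gas phase for the ethoxy member, 25.4 kcal/mol, is lower than that for the 2-furyl member, 31.5 kcal/mol. The blind forecast of 3.0 kcal/mol for the gap by which the ethoxy member would lie below the other, both barriers taken in electronic energy above the reactant at its lowest located minimum at ωB97M-V/def2-TZVP//B3LYP-D3(BJ)/def2-SVP in the gas phase, came out 3.1 kcal/mol too small. In the calculation, the barrier in electronic energy above the reactant at its lowest located minimum at ωB97M-V/def2-TZVP//B3LYP-D3(BJ)/def2-SVP in the gas phase of the 2-furyl member lies 6.1 kcal/mol above that of the ethoxy member.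

What do the two transition states look like? S6 links the varied carbon to the bond that breaks. The bond to ask about is S6-C2. In the optimised structures, S6-C2 at the transition state of the 2-furyl member, 2.62 Å, is longer than that bond at the transition state of the ethoxy member, 2.46 Å.

How far has that bond come in each member? Bond orders are Wiberg bond orders in the IAO basis, at B3LYP-D3(BJ)/def2-SVP. The share of its change in bond order that S6-C2 has made at the transition state of the 2-furyl member, 73%, is larger than that at the transition state of the ethoxy member, 60%. For the position on the path, the transition state is late in both members.

Where does each step end? Here the open chains come in: the reaction energy in electronic energy between the reactant and the product, each at its lowest located minimum at ωB97M-V/def2-TZVP//B3LYP-D3(BJ)/def2-SVP in the gas phase for the 2-furyl member, 18.8 kcal/mol, is higher than that for the ethoxy member, 5.5 kcal/mol.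

A second pair of barriers stands beside these: the barrier in electronic energy above the reactant at its lowest located minimum at B3LYP-D3(BJ)/def2-SVP in the gas phase for the 2-furyl member, 23.1 kcal/mol, is higher than that for the ethoxy member, 16.4 kcal/mol.

Does the barrier go along with the S6-C2 distance at the transition state?

In this pair the lower barrier in electronic energy above the reactant at its lowest located minimum at ωB97M-V/def2-TZVP//B3LYP-D3(BJ)/def2-SVP in the gas phase goes with the shorter S6-C2 distance at the transition state.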